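The forecaster reasoned from the start that the two ends of the nitrogen chain in `C/[N:3]=[N+:6](\C)[N-:7]c1ccccc1.Br[C:9]#[CH:4]>>C[N:3]1[N:6](C)[N:7](c2ccccc2)[C:9](Br)=[CH:4]1` would differ. The step drawn here, read from left to right, is a 1,3-dipolar cycloaddition of an azimine to an alkyne. Partner A is `C/[N:3]=[N+:6](\C)[N-:7]c1ccccc1`, which bears N3, N6 and N7, and partner B is `[CH:4]#[C:9]Br`, which bears C4 and C9.

Reading the drawing atom by atom, N7 carries the phenyl group and the formal negative charge. N6 carries a methyl group and the formal positive charge. N3 carries the other methyl group and is double-bonded to N6. On the partner B side, C9 carries the bromine and C4 carries the hydrogen, with a triple bond between them. Two bonds form, N3-C4 and N7-C9, and they close a five-membered ring of three nitrogens and two carbons. N3-N6 drops to a single bond, and the triple bond between C4 and C9 ends up as the double bond of the ring.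

The forecaster reasoned that N7 would be the nucleophilic end of the chain. The phenyl group should temper its charge to some degree. N3 was thought to be the weaker nucleophile of the two ends. The forecaster judged that the bromine would make C9 the better acceptor. The main orbital contact should then run from N7 to C9. The forecaster therefore expected N7-C9 to be the more developed of the two new bonds at the transition state, and it expected N3-C4 to stay long.

The forecaster expected a good orbital match and a high-lying filled orbital to keep the barrier from the complex down, while bending the chain toward the ring would add some cost. The forecaster reasoned that two strong new bonds would make the step strongly downhill. It concluded that the transition state would come early.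

A synthetic chemist wants three things from a result like this: how long the new bonds are at the top of the climb, what the climb costs, and how far along the path the top sits.

The calculation locates a saddle point with a single imaginary frequency of 397i cm-1, and the path runs in one stage. The optimised structure has N3-C4 measuring 2.03 Å at the transition state. On that distance, the forecast of 2.45 Å for N3-C4 is 0.42 Å longer than the calculated value. At the phenyl end of the chain the same structure has N7-C9 measuring 2.34 Å. The forecast of 2.15 Å for N7-C9 is 0.19 Å shorter than the calculated value. The finished ring carries N3-C4 measuring 1.39 Å at the product end of the path and N7-C9 measuring 1.43 Å.

Next comes the motion across the top. N3-C4 makes up 53% of the stretching of the two forming bonds in the imaginary mode, and N7-C9 makes up 47% of the stretching of the two forming bonds in the imaginary mode.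

Now the costs: unless something else is named, an energy here is an electronic energy at B3LYP-D3(BJ)/def2-TZVP on geometries from B3LYP-D3(BJ)/def2-SVP in the gas phase, and a barrier is counted from the complex of the two partners. Pulling partner A into its shape at the top takes an electronic distortion energy of partner A of 12.1 kcal/mol at B3LYP-D3(BJ)/def2-SVP in the gas phase. Partner B takes an electronic distortion energy of partner B of 12.7 kcal/mol at B3LYP-D3(BJ)/def2-SVP in the gas phase. Against those two bills stands an electronic interaction energy of -13.8 kcal/mol between the two distorted partners at the transition state at B3LYP-D3(BJ)/def2-SVP in the gas phase. The 12.1 kcal/mol of electronic energy to distort partner A, the 12.7 kcal/mol of electronic energy to distort partner B and the electronic interaction energy of -13.8 kcal/mol between them add up to the barrier of 11.0 kcal/mol in electronic energy above the separated molecules at B3LYP-D3(BJ)/def2-SVP in the gas phase. The working figure for this step is a barrier of 19.4 kcal/mol in electronic energy above the complex of the two partners at B3LYP-D3(BJ)/def2-TZVP//B3LYP-D3(BJ)/def2-SVP in the gas phase. The blind forecast of 12.0 kcal/mol for the barrier in electronic energy above the complex of the two partners at B3LYP-D3(BJ)/def2-TZVP//B3LYP-D3(BJ)/def2-SVP in the gas phase lies 7.4 kcal/mol under the calculated value. Past the top, the path ends with a reaction energy of -40.6 kcal/mol in electronic energy between the minima at the two ends of the path at B3LYP-D3(BJ)/def2-TZVP//B3LYP-D3(BJ)/def2-SVP in the gas phase.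

That leaves the question of how far along the path the top sits, and for this the bonds themselves are the thing to read. Here, by bond order is meant the Wiberg bond order in the IAO basis, by charge the IAO charge, at B3LYP-D3(BJ)/def2-SVP. The two new bonds stand at a bond order of 0.39 for N3-C4 at the transition state and a bond order of 0.24 for N7-C9. Among the bonds already present in the partners, the structure has a bond order of 1.27 for N3-N6, a bond order of 1.31 for N6-N7 and a bond order of 2.45 for C4-C9. N3-C4 stands at 34% of its change in bond order, and N7-C9 stands at 24% of its change in bond order. The forecast that N7-C9 would be the more developed of the two new bonds does not hold: N3-C4 is further along. The two forming bonds have made 29% of their change in bond order on average, alongside a synchronicity of 0.82 at the transition state. The blind forecast that the transition state would be early holds: the saddle point is early.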